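Start with what the drawings show. The diene `[CH2:9]=[CH:2][C:5](=[CH2:6])OC` carries a methoxy group on C5, one of its two inner carbons; C2 beside it bears only hydrogen, and the two ends, C9 and C6, are plain methylene groups. The other partner, `O=C/[CH:3]=[CH:1]/Cl`, is an alkene with an aldehyde group on C3 and a chlorine on C1, the two placed trans across the double bond. With labels the whole change is `CO[C:5]([CH:2]=[CH2:9])=[CH2:6].O=C/[CH:3]=[CH:1]/Cl>>CO[C:5]1=[CH:2][CH2:9][C@@H:3](C=O)[C@H:1](Cl)[CH2:6]1`.

Two new bonds form, C9-C3 and C6-C1. C9-C2, C5-C6 and C3-C1 each drop to a single bond, and C2-C5 rises to a double bond. The product `COC1=CC[C@@H](C=O)[C@H](Cl)C1` is a cyclohexene in which the methoxy group stands on the remaining double bond and the carbons bearing the aldehyde and the chlorine are neighbours. At the transition state the reacting atoms form a ring of six, the diene is s-cis, and the approach is endo.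

How high is the barrier for this step, and from where is it counted? A convention has to be fixed before any value means something: unless something else is named, an energy here is an electronic energy at ωB97M-V/def2-TZVP on geometries from B3LYP-D3(BJ)/def2-SVP in the gas phase, and a barrier is counted from the separated molecules. On that footing the saddle point stands for a barrier of 15.7 kcal/mol in electronic energy above the separated molecules at ωB97M-V/def2-TZVP//B3LYP-D3(BJ)/def2-SVP in the gas phase.

What does the same saddle point cost when the two partners have already found each other? Counting from that starting point, the calculation finds a barrier of 12.9 kcal/mol in electronic energy above the complex of the two partners at ωB97M-V/def2-TZVP//B3LYP-D3(BJ)/def2-SVP in the gas phase.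

What do other levels make of the same geometries? Side by side, with the saddle point and the minima on both sides kept as optimised at B3LYP-D3(BJ)/def2-SVP, the barrier in electronic energy above the separated molecules in the gas phase comes to 7.2 kcal/mol at B3LYP-D3(BJ)/def2-SVP, 14.3 kcal/mol at ωB97X-D/6-311+G(d,p), 16.7 kcal/mol at ωB97X-D/def2-TZVP and 15.7 kcal/mol at ωB97M-V/def2-TZVP. Against the level of the geometry itself, set against B3LYP-D3(BJ)/def2-SVP, ωB97X-D/6-311+G(d,p)//B3LYP-D3(BJ)/def2-SVP raises the barrier, counted from the separated molecules, by 7.1 kcal/mol, both in electronic energy in the gas phase. Likewise, set against B3LYP-D3(BJ)/def2-SVP, ωB97X-D/def2-TZVP//B3LYP-D3(BJ)/def2-SVP raises the barrier, counted from the separated molecules, by 9.5 kcal/mol, both in electronic energy in the gas phase.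

What does a surrounding medium do to the climb? For the toluene model, going from the gas phase to the SMD (solvation model based on density) continuum model of toluene at B3LYP-D3(BJ)/def2-SVP, in electronic energy, moves the barrier, counted from the separated molecules, by 0.9 kcal/mol, which counts as about the same. For the acetonitrile model, going from the gas phase to the SMD (solvation model based on density) continuum model of acetonitrile at B3LYP-D3(BJ)/def2-SVP, in electronic energy, raises the barrier, counted from the separated molecules, by 1.3 kcal/mol.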